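Student: Can you walk me along this reaction, `C=C/[CH:9]=[N+:5](/C)[O-:6].C[C:1](C(F)(F)F)=[CH2:4]>>C=C[C@@H:9]1[N:5](C)[O:6][C@@:1](C)(C(F)(F)F)[CH2:4]1`?

Tutor: Gladly, and we begin with the bonds that have to be made and broken. Two bonds form: C9-C4 and O6-C1. Neither partner has a bond that breaks outright as drawn; C9-N5 drops to a single bond, and C4-C1 drops to a single bond. The step drawn here, read from left to right, is a 1,3-dipolar cycloaddition of a nitrone to an alkene.

Now read the partners atom by atom. In `C=C/[CH:9]=[N+:5](/C)[O-:6]`, C9 carries a hydrogen and a vinyl group and is doubly bonded to N5. N5 carries a methyl group and the positive formal charge, and it is bonded to O6, which has the negative formal charge. In `C[C:1](C(F)(F)F)=[CH2:4]`, C1 carries a methyl group and a trifluoromethyl group and is doubly bonded to C4, a methylene end. So C9 of the nitrone meets the methylene end, and O6 meets the carbon that bears both groups. In the drawn product `C=C[C@@H:9]1[N:5](C)[O:6][C@@:1](C)(C(F)(F)F)[CH2:4]1`, the ring has five atoms: C9, N5, O6, C1 and C4. N5 and O6 carry no formal charge there, and the vinyl group stays on C9, drawn as it was. The path followed here is the exo one, with methyl as the reference group.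

With the atoms in view, we can walk the path, stopping at two of its points. For the energies to come, unless the sentence names something else, read every energy as electronic energy at B3LYP-D3(BJ)/def2-SVP in the gas phase and every barrier as measured from the complex of the two partners. For the bonds, bond orders are Wiberg bond orders in the IAO basis.

The atoms to watch are C9 with C4 and O6 with C1. In the calculation, 24% of the way along the stretch of the path in which the bonds change, the electronic energy at B3LYP-D3(BJ)/def2-SVP in the gas phase lies 10.9 kcal/mol above the complex of the two partners; C9-C4 measures 2.47 Å (bond order 0.14), O6-C1 measures 2.30 Å (0.13).

Where on the stretch that carries C9-C4 and O6-C1 does the transition state lie? The transition state lies at 51% of the stretch of the path in which the bonds change.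

How high is the transition state in which C9-C4 and O6-C1 form? The computed path has a barrier of 16.5 kcal/mol in electronic energy above the complex of the two partners at B3LYP-D3(BJ)/def2-SVP in the gas phase. Beside it stands a barrier of 18.6 kcal/mol in electronic energy above the complex of the two partners at ωB97M-V/def2-TZVP//B3LYP-D3(BJ)/def2-SVP in the gas phase.

How far have the bond changes around C9, N5, O6, C1 and C4 come at the transition state? Judged by how far the bond changes have come at the transition state, 41% on average (under 40% early, over 60% late), the transition state is central; the per cent of the stretch says where it lies on the way, which is another measure. For C9-C4 and O6-C1, along the path the bonds change in one stage.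

Now return to C9 with C4 and O6 with C1. 100% of the way along the stretch of the path in which the bonds change, the electronic energy at B3LYP-D3(BJ)/def2-SVP in the gas phase lies 9.4 kcal/mol below the complex of the two partners; C9-C4 measures 1.59 Å (bond order 0.94), O6-C1 measures 1.56 Å (0.86). At 100% of that stretch the path is not yet at its end: the energy there lies 6.3 kcal/mol above the minimum at the product end of the path. For the whole step the calculation gives a reaction energy that comes to -15.7 kcal/mol in electronic energy between the minima at the two ends of the path at B3LYP-D3(BJ)/def2-SVP in the gas phase.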